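`O=C1[NH:7]c2c(Cl)ccc(Cl)c2[C@@]1(O)C[C:6](c1ccccc1)=[O:5].[RuH:1]<-1<-2<-3<-4<-56(<-[NH2:3]CC[N]6S(=O)(C)=[O:8])<-[c]6([cH]1[cH]2[c]3(C)[cH]4[cH]65)C(C)C`

The hydride H1 and the amine nitrogen N3, with its proton H3, sit next to Ru1, and the step carries both hydrogens over to a ketone: `O=C1[NH:7]c2c(Cl)ccc(Cl)c2[C@@]1(O)C[C:6](c1ccccc1)=[O:5].[RuH:1]<-1<-2<-3<-4<-56(<-[NH2:3]CC[N]6S(=O)(C)=[O:8])<-[c]6([cH]1[cH]2[c]3(C)[cH]4[cH]65)C(C)C>>O=C1[NH:7]c2c(Cl)ccc(Cl)c2[C@@]1(O)C[C@@H:6](c1ccccc1)[OH:5].[Ru:1]<-1<-2<-3<-4<-56(<-[c]7([cH]5[cH]4[c]1([cH]2[cH]73)C(C)C)C)[NH:3]CC[N]6S(=[O:8])(C)=O`. In the starting complex Ru1 bears cymene and a mesylated ethylenediamine. The ketone carbon C6 bears a phenyl group and a methylene link to a dichlorinated hydroxyoxindole, whose lactam proton is H7, while O8 is a sulfonyl oxygen of the ligand. In the end C6 is a new stereocentre carrying the hydroxyl O5-H3, and the ligand is an amido complex at N3. The step is the reduction of a carbonyl group by a ruthenium hydride and the amine bound beside it. As drawn, C6-H1 and O5-H3 form, and Ru1-H1 and N3-H3 break. A neural network potential named OrbMol v2 supplied the energies and structures. At the start and at the end the two molecules lie together as one complex.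

The forecaster saw the structures, the type of step, the method and a remark on the start, and no number. The forecaster reasoned that the hydride would lead and the proton would follow, late or just after the saddle point, in one concerted but uneven outer-sphere step. It judged that the sulfonyl group would make its nitrogen a weak donor and leave the metal electron-poor, which would make the hydride less eager but the proton on N3 more acidic and better able to polarise the carbonyl. It expected a favourable contact between the phenyl group and the cymene hydrogens to stabilise the saddle point, against a minor cost from the resonance that the aryl ketone loses on reduction. It reasoned that a hydrogen-bonded start carried no association penalty, and that the electronic barrier would therefore be small. It judged that donation from the amido nitrogen to the metal, together with a hydrogen bond from the new hydroxyl to that nitrogen, would offset much of the cost of the end and leave the step mildly uphill. From that it expected the saddle point to be central to slightly late for the hydride.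

In the arrangement computed, the aromatic ring on C6 faces the ring ligand of Ru1. How far has H1 travelled on its way from metal to carbon? C6-H1 measures 1.28 Å at the transition state, and at the transition state Ru1-H1 stands at 1.95 Å. At the transition state the hydride lies nearer to carbon than to the metal but still bridges both, and the proton is on the move. The guess for C6-H1 at the saddle, 1.52 Å, proved 0.24 Å too long. For Ru1-H1 at the saddle point the forecast came to 1.73 Å, 0.22 Å too short. What of the proton passing from N3 to O5? N3-H3 comes to 1.09 Å at the saddle, and O5-H3 is 1.50 Å at the saddle. The rest of the frame is given by the carbonyl bond, the bond from metal to amine and the angles at the hydrogens in transit. O5-C6 stands at 1.31 Å at the transition state, and at the saddle point Ru1-N3 reads 2.10 Å. The angle Ru1-H1-C6 measures 143° in the transition state, and the angle N3-H3-O5 measures 163° at the saddle. What happens between the lactam proton and the sulfonyl oxygen along the path? H7···O8 runs from 1.9 Å through 2.6 Å at the saddle point to 5.3 Å. Bond lengths at the start and the end are left out, as too few were checked. A stop on the way, at an ion pair in which only the hydride has moved, is not ruled out by this method, and it would mean a second saddle point.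

What does the step cost in energy? OrbMol v2 was fitted to ωB97M-V/def2-TZVPD; a small network taught at this level on similar steps corrected the electronic energies. Zero-point energy is not part of the electronic energies, and a hydrogen moves in this step. Counting starts at the first minimum, in gas-phase electronic energy. The path crosses a saddle point 18.6 kcal/mol above the start. The barrier is counted from one arrangement and conformer of the partners, and a lower one is not ruled out. The guess for the barrier, 9.0 kcal/mol, proved 9.6 kcal/mol too low. The end lies 2.0 kcal/mol above the start. On the end minus the start the forecaster gave 3.0 kcal/mol, which is 1.0 kcal/mol too high.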